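How high is the barrier for this ring closure, and what does its transition state look like?

Begin with what the forecaster could see. It had the structures and the list of bonds that change, and it had no number from the calculation: no energy, no distance, no bond order. Here is the step as drawn: `CO/[CH:4]=[CH:3]/COC/[CH:1]=[C:9](\C)[CH:8]=[CH2:2]>>CO[C@@H:4]1[CH2:2][CH:8]=[C:9](C)[C@@H:1]2COC[C@H:3]21`. The step drawn here, read from left to right, is an intramolecular Diels-Alder reaction.

Let us read the drawing slowly. The four carbons C1, C9, C8 and C2 make up the diene, with a methyl group on C9, and C2 is a bare methylene end. The other double bond joins C3 and C4, and C4 carries a methoxy group. Walk along the chain from C3 and you meet a methylene group, the ether oxygen and a second methylene group, and then you arrive at C1. That link of three atoms ties the two reacting parts into one molecule. Two new bonds form, C1-C3 and C2-C4. C8-C9 rises to a double bond, while C2-C8, C9-C1 and C4-C3 each drop to a single bond. The product is a six-membered ring of carbons fused to a five-membered ring that holds the oxygen.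

Now the reasoning from these structures alone. The forecaster reasoned that the methyl-bearing diene and the enol ether would both be electron rich. It expected neither partner to offer a low-lying acceptor orbital. The forecaster thought the tether would help the two ends to meet. It also thought so short a link would make the approach awkward. Taken together, these points were expected to push the barrier up. On the distances, the forecaster reasoned that the tether would hold C1 and C3 close, and that C3 would be the nucleophilic carbon of the enol ether. It expected C1-C3 to be the short bond at the transition state. It expected C2-C4 to stay long, since the methoxy-bearing C4 should keep partial positive character. Last, the forecaster reasoned that partly formed bonds in a strongly exothermic step would make the transition state central.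

With that in mind, turn to the calculation and take the height of the climb. Unless something else is named, barriers are counted from the reactant at its lowest located minimum and given in electronic energy, in the gas phase, at ωB97M-V/def2-TZVP//B3LYP-D3(BJ)/def2-SVP. For this step the calculation gives a barrier that comes to 34.8 kcal/mol above the reactant at its lowest located minimum, in electronic energy at ωB97M-V/def2-TZVP//B3LYP-D3(BJ)/def2-SVP in the gas phase. The blind forecast of 30.0 kcal/mol for the barrier in electronic energy above the reactant at its lowest located minimum at ωB97M-V/def2-TZVP//B3LYP-D3(BJ)/def2-SVP in the gas phase proved 4.8 kcal/mol too low. The other end of the path brings a reaction energy of -33.7 kcal/mol between the reactant and the product, each at its lowest located minimum, in electronic energy at ωB97M-V/def2-TZVP//B3LYP-D3(BJ)/def2-SVP in the gas phase.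

What sort of path is this? The saddle point carries a single imaginary frequency of 500i cm-1. The path runs in one stage.

Take the two new bonds one at a time. The optimised structure has a C1-C3 distance of 2.14 Å at the transition state. The forecast of 2.15 Å for C1-C3 proved 0.01 Å too long, which counts as a hit. The other new bond appears in the same structure with a C2-C4 distance of 2.32 Å. The forecast of 2.45 Å for C2-C4 proved 0.13 Å too long, which counts as a hit. For comparison, the same two bonds show a C2-C4 distance of 1.54 Å at the product end of the path and a C1-C3 distance of 1.53 Å.

Distances are one measure, and bond orders are another. The bond orders are of Wiberg's kind, in the IAO basis and the charges are IAO charges, at B3LYP-D3(BJ)/def2-SVP. The saddle point has C1-C3 with a bond order of 0.39 at the transition state and C2-C4 with a bond order of 0.33. Within the old diene, the computed structure has C8-C9 with a bond order of 1.35, C2-C8 with a bond order of 1.53 and C9-C1 with a bond order of 1.42. The old double bond of the other partner appears as C4-C3 with a bond order of 1.42. The two new bonds can also be compared through a synchronicity of 0.93 at the transition state.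

So where on the path does this structure stand? C1-C3 has made 39% of its change in bond order at the transition state. C2-C4 has made 34% of its change in bond order. The two forming bonds have made 36% of their change in bond order on average. The blind forecast that the transition state would be central does not hold: this is an early transition state.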